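`[H]/[N:3]=[NH+:1]/[C-:4](C)C(C)C`

Three atoms carry the whole change: C4, N1 and N3, and at the saddle point these reacting atoms make a ring of three. The starting structure is `[H]/[N:3]=[NH+:1]/[C-:4](C)C(C)C`. As drawn, C4 has a formal negative charge and holds a methyl group and an isopropyl group; N1, next to it, has a formal positive charge and one hydrogen; N3 sits at the end of the chain, double-bonded to N1, with one hydrogen of its own. C4 and N3 are both joined to N1 but have no bond to each other.

The product is `CC(C)[C:4]1(C)[NH:3][NH:1]1`. Here C4-N3 forms, and N1-N3 drops to a single bond. The formal charges on C4 and N1 are gone in the drawn product, and both nitrogens keep their hydrogens. No atom leaves, no hydrogen moves.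

Note to self on how the numbers are built: the saddle point and the minima on both sides were optimised at B3LYP-D3(BJ)/def2-SVP, and every other level is a single point on those structures. Convention for what comes next: energies are given in electronic energy at B3LYP-D3(BJ)/def2-SVP in the gas phase, unless something else is named, and a barrier is counted from the minimum at the reactant end of the path.

Questions to hold on to. How high is the climb at the geometry's own level? What does each of the other levels give for the same saddle point, and how does each stand against the geometry's own level?

For the climb, the calculation finds a 41.2 kcal/mol barrier in electronic energy above the minimum at the reactant end of the path at B3LYP-D3(BJ)/def2-SVP in the gas phase. For the step as a whole it comes with a reaction energy in electronic energy between the minima at the two ends of the path at B3LYP-D3(BJ)/def2-SVP in the gas phase that comes to -4.7 kcal/mol.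

Next level by name, the one without the dispersion term: the result is a 41.5 kcal/mol barrier in electronic energy above the minimum at the reactant end of the path at B3LYP/def2-SVP//B3LYP-D3(BJ)/def2-SVP in the gas phase. Against the starting level, in electronic energy in the gas phase, the change from B3LYP-D3(BJ)/def2-SVP to B3LYP/def2-SVP//B3LYP-D3(BJ)/def2-SVP moves the barrier, counted from the minimum at the reactant end of the path, by 0.3 kcal/mol, which counts as about the same. The two ends of the path are separated by a reaction energy in electronic energy between the minima at the two ends of the path at B3LYP/def2-SVP//B3LYP-D3(BJ)/def2-SVP in the gas phase that comes to -4.4 kcal/mol.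

Then a level with another functional and another basis set, where the saddle point has a 40.8 kcal/mol barrier in electronic energy above the minimum at the reactant end of the path at M06-2X/def2-TZVP//B3LYP-D3(BJ)/def2-SVP in the gas phase. In electronic energy in the gas phase, the change from B3LYP-D3(BJ)/def2-SVP to M06-2X/def2-TZVP//B3LYP-D3(BJ)/def2-SVP moves the barrier, counted from the minimum at the reactant end of the path, by 0.3 kcal/mol, which counts as about the same. Alongside it stands a reaction energy in electronic energy between the minima at the two ends of the path at M06-2X/def2-TZVP//B3LYP-D3(BJ)/def2-SVP in the gas phase that comes to -12.4 kcal/mol.

One level is left. Its single points yield a 38.4 kcal/mol barrier in electronic energy above the minimum at the reactant end of the path at ωB97M-V/def2-TZVP//B3LYP-D3(BJ)/def2-SVP in the gas phase, along with a reaction energy in electronic energy between the minima at the two ends of the path at ωB97M-V/def2-TZVP//B3LYP-D3(BJ)/def2-SVP in the gas phase that comes to -12.4 kcal/mol. In electronic energy in the gas phase, the change from B3LYP-D3(BJ)/def2-SVP to ωB97M-V/def2-TZVP//B3LYP-D3(BJ)/def2-SVP lowers the barrier, counted from the minimum at the reactant end of the path, by 2.8 kcal/mol.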